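`C[C@H:3]([C:1](C(=O)C(F)(F)F)=[O:9])[Si:5](C)(C)C`

Read only what is drawn, and trust nothing else yet. C3 carries a methyl group, one hydrogen and a trimethylsilyl group, whose silicon is Si5. C3 is joined to C1, a carbonyl carbon bearing O9, and C1 in turn is joined to a second carbonyl carbon with a trifluoromethyl group on it. The step as drawn: `C[C@H:3]([C:1](C(=O)C(F)(F)F)=[O:9])[Si:5](C)(C)C>>C/[CH:3]=[C:1](\C(=O)C(F)(F)F)[O:9][Si:5](C)(C)C`. The step drawn here, read from left to right, is a 1,3-shift of a silyl group from carbon to oxygen. On the right-hand side, Si5 sits on O9 and C3 has a double bond to C1. Si5-O9 forms and Si5-C3 breaks, while C3-C1 rises to a double bond and C1-O9 drops to a single bond.

What may be claimed from this drawing alone? The forecaster pictured Si5 bridging C3 and O9 as a briefly five-coordinate silicon. It reasoned that silicon would expand its coordination readily, so Si5-O9 should change before Si5-C3. The forecaster expected a single passage through one transition state, with no intermediate and no second phase. The forecaster argued that the driving force would be moderate, so the transition state should lie midway along the path. The forecaster thought that the pull of the trifluoroacetyl group would make the barrier lower than for a simple alkyl ketone, and that the cost of the bridged arrangement would still have to be paid.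

Now to the calculation and its terms. Unless something else is named, an energy here is an electronic energy at B3LYP-D3(BJ)/def2-SVP in the gas phase, and a barrier is counted from the minimum at the reactant end of the path. Charges are IAO charges and bond orders are Wiberg bond orders in the IAO basis.

Where do Si5, O9 and C3 stand on the climb? At 23% of the stretch of the path in which the bonds change the electronic energy at B3LYP-D3(BJ)/def2-SVP in the gas phase is 23.8 kcal/mol above the minimum at the reactant end of the path, with Si5-O9 at 2.31 Å (bond order 0.15), Si5-C3 at 2.10 Å (0.63).

Where does the transition state lie? The transition state lies at 48% of the stretch of the path in which the bonds change. The blind forecast that the transition state would be central holds: the two forming and breaking bonds have made 50% of their change in bond order at the transition state, on average: by that measure (under 40% early, over 60% late) it is central; where it lies on the way, in per cent of the stretch, is another measure.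

How high is the pass over which Si5 must travel? The calculation gives a barrier of 29.1 kcal/mol in electronic energy above the minimum at the reactant end of the path at ωB97M-V/def2-TZVP//B3LYP-D3(BJ)/def2-SVP in the gas phase. Beside it stands a barrier of 31.8 kcal/mol in electronic energy above the minimum at the reactant end of the path at B3LYP-D3(BJ)/def2-SVP in the gas phase. The blind forecast of 27.0 kcal/mol for the barrier in electronic energy above the minimum at the reactant end of the path at B3LYP-D3(BJ)/def2-SVP in the gas phase came out 4.8 kcal/mol too low.

At what point does each of the two silicon bonds reach its midpoint? Si5-O9 reaches half of its change at 51% of the stretch of the path in which the bonds change, and Si5-C3 reaches half of its change at 44% of that stretch. The blind forecast that Si5-O9 would change before Si5-C3 along the path has the numbers leaning against it: they put Si5-C3 ahead, though not by enough on every measure for a firm call.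

What do Si5-O9 and Si5-C3 show at the next point along the path? At 51% of the stretch of the path in which the bonds change the electronic energy at B3LYP-D3(BJ)/def2-SVP in the gas phase is 31.6 kcal/mol above the minimum at the reactant end of the path, with Si5-O9 at 2.04 Å (bond order 0.37), Si5-C3 at 2.33 Å (0.30). At 51% of that stretch the path is not yet at its end: the energy there lies 49.4 kcal/mol above the minimum at the product end of the path. Across the step the calculation finds a reaction energy in electronic energy between the minima at the two ends of the path at B3LYP-D3(BJ)/def2-SVP in the gas phase that comes to -17.8 kcal/mol.

How many stages lie on this path of Si5 from C3 to O9? The blind forecast that the path would run in one stage holds: the path runs in one stage.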